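`CC(=O)c1ccc(/[C:1](=[CH:2]/[CH:3]=[CH2:8])[CH:6]=[CH2:7])cc1>>CC(=O)c1ccc([C:1]2=[CH:6][CH2:7][CH2:8][CH:3]=[CH:2]2)cc1`

`Br/[C:1](=[CH:2]/[CH:3]=[CH2:8])[CH:6]=[CH2:7]>>Br[C:1]1=[CH:6][CH2:7][CH2:8][CH:3]=[CH:2]1`

As drawn, from left to right, either reaction is a 6 pi electrocyclic ring closure.

In the 4-acetylphenyl member and the bromo member alike, the reacting part is the same open chain of six carbons, running C7, C6, C1, C2, C3, C8. Each molecule is a substituted hexatriene, with three double bonds in a row along that chain: C6-C7, C2-C1 and C8-C3. The two ends of the chain, C7 and C8, are both methylene carbons. The one new bond is C8-C7, which forms between those two ends and closes the chain into a ring. No bond breaks outright. C8-C3, C2-C1 and C6-C7 each drop to a single bond, while C3-C2 and C1-C6 each rise to a double bond.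

The one thing changed is the group on C1. In the 4-acetylphenyl member, C1 carries a benzene ring, and that ring has an acetyl group at the position opposite the point of attachment. In the bromo member, C1 carries a single bromine atom. C1 is an inner carbon of the chain: it is neither end of the new bond C8-C7, and C6 stands between it and C7. Each product is a cyclohexadiene, a six-membered carbon ring with two double bonds, still bearing its group on a ring carbon.

Which barrier is the lower is said only for gaps over 1.0 kcal/mol; one set of geometries, from B3LYP-D3(BJ)/def2-SVP, serves both levels; for either member a barrier is the height above the reactant at its lowest located minimum; all barriers here are electronic energies in the gas phase.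

The 4-acetylphenyl member comes to a barrier of 26.6 kcal/mol at B3LYP-D3(BJ)/def2-SVP, the bromo member to one of 27.7 kcal/mol; the 4-acetylphenyl member's is the lower by 1.1 kcal/mol.

At ωB97M-V/def2-TZVP the calculation gives 29.2 kcal/mol for the 4-acetylphenyl member and 29.8 kcal/mol for the bromo member; the gap, 0.6 kcal/mol, is too close to call.

Set against B3LYP-D3(BJ)/def2-SVP, ωB97M-V/def2-TZVP moves the 4-acetylphenyl member's barrier by +2.6 kcal/mol and the bromo member's by +2.1 kcal/mol; the gap between the two, counted as the bromo member's barrier less the 4-acetylphenyl member's, changes from +1.1 kcal/mol to +0.6 kcal/mol, by 0.5 kcal/mol.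

With 146 pairs of 97 reactions of this class counted, 2.4 kcal/mol is the median size of a barrier's move and 0.6 kcal/mol that of a gap's; eight of ten gaps move by 1.2 kcal/mol or less; of the 92 pairs with a called gap at B3LYP-D3(BJ)/def2-SVP the order is the same at ωB97M-V/def2-TZVP for 54, the other way round for none and too close to call for 38; this pair is among those counted.

Turning to a further pair of the class, take the gap at B3LYP-D3(BJ)/def2-SVP as the estimate of the gap at ωB97M-V/def2-TZVP, usually to within 1.2 kcal/mol; a barrier by itself moves by 2.4 kcal/mol in the median, at least twice as far as a gap (0.6 kcal/mol); these numbers leave aside how near either level comes to the truth.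

This pair's gap moves by 0.5 kcal/mol, within the allowance of 1.2 kcal/mol; the pair's order, called at B3LYP-D3(BJ)/def2-SVP, comes too close to call at ωB97M-V/def2-TZVP.

How often such an estimate holds was counted on some computed cases of the class; for further cases it may hold less often.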